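`CC(C)COC(=O)[N:3]=[S@@:2](C)[CH2:6][CH3:7]`

What does this step do to its atoms, and how far do I correct its reaction energy?

Let us read it from the drawing. The sulfur S2 bears a methyl group and an ethyl group, whose carbon C6 is bonded to the sulfur and whose carbon C7 carries H7, and the nitrogen N3 on that sulfur bears an isobutoxycarbonyl group. The whole step as drawn is `CC(C)COC(=O)[N:3]=[S@@:2](C)[CH2:6][CH3:7]>>[CH2:7]=[CH2:6].CC(C)COC(=O)[NH:3][S:2]C`. As drawn, from left to right, this step is a syn elimination of a sulfilimine over five centres, the nitrogen taking the beta hydrogen, giving an alkene and a sulfenamide. The five centres are N3, S2, C6, C7 and H7. Left of the arrow stands one molecule, `[CH3:7][CH2:6][S@:2](C)=[N:3]C(=O)OCC(C)C`, with its sulfur-nitrogen bond drawn double and a configuration marked at S2. C6 and C7 carry no substituent other than hydrogen. Right of the arrow stand two molecules. One is ethene, `[CH2:7]=[CH2:6]`, made of C6, C7 and their four hydrogens. The other is the sulfenamide `C[S:2][NH:3]C(=O)OCC(C)C`, whose sulfur-nitrogen bond is drawn single and whose S2 has no configuration marked. Two drawn bonds are gone on the product side: H7-C7 breaks and C6-S2 breaks. One new bond stands there: H7-N3 forms, and N3 bears a hydrogen that it lacks in the reactant. C7-C6 rises to a double bond.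

Both reaction energies are differences between the separate, relaxed molecules of the two sides, product side less reactant side; the geometries, the harmonic frequencies and the energies all come from one level, B3LYP-D3(BJ)/def2-SVP in the gas phase; the class is one in which one molecule becomes two. This step's reaction energy: -5.4 kcal/mol in electronic energy, -7.7 kcal/mol with zero-point energy; the correction is -2.3 kcal/mol. The correction is a change in zero-point energy, the energy that every vibration keeps even at absolute zero: one molecule ends as two, so some vibrations have turned into free motion, and the product side holds less zero-point energy. Over 8,900 computed steps of every class in which one molecule becomes two (up to 27 non-hydrogen atoms), the correction has a median of -3.7 kcal/mol, and four in five lie between -5.0 kcal/mol and -2.4 kcal/mol; where no class is known, the rule by the count of molecules serves: take 3.7 kcal/mol off the electronic reaction energy and keep a margin of 1.3 kcal/mol. Among 95 counted steps of this class the median correction is -2.6 kcal/mol; -3.0 kcal/mol to -2.3 kcal/mol holds four in five; the step told here stands at the upper end of that range. The class's rule gives a further step's reaction energy with zero-point energy as its electronic reaction energy less 2.6 kcal/mol, and its margin is 0.4 kcal/mol (how far that range reaches from its median: at least four in five of the counted steps stay within that margin); what the margin covers is the correction's spread, not the error of a reaction energy. Worked on this step, the rule by the count of molecules gives -9.1 kcal/mol; the calculation has -7.7 kcal/mol; the two lie 1.4 kcal/mol apart, outside the count's margin of 1.3 kcal/mol. Worked with the class's median, -5.4 kcal/mol less 2.6 kcal/mol comes to -8.0 kcal/mol, which lies 0.3 kcal/mol from the computed -7.7 kcal/mol, inside the class's margin of 0.4 kcal/mol; here the class's rule comes nearer.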